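`CC(=O)/[CH:4]=[S+:7]/[O-:9].C[C:8](C)=[CH:5]CC#N`

I have to make C4-C5 and O9-C8 in `CC(=O)/[CH:4]=[S+:7]/[O-:9].C[C:8](C)=[CH:5]CC#N>>CC(=O)[C@H:4]1[S:7][O:9][C:8](C)(C)[C@@H:5]1CC#N`. I see no bond to break outright in that drawing. C4-S7 drops to a single bond. C5-C8 drops to a single bond. The step drawn here, read from left to right, is a 1,3-dipolar cycloaddition of a sulfine (a thiocarbonyl oxide) to an alkene. This sulfine has two forms, and this step starts from the one with the larger group on carbon across from the oxygen; its barrier and reaction energy count from that form alone.

I read the partners atom by atom. In `CC(=O)/[CH:4]=[S+:7]/[O-:9]` the chain runs C4, S7, O9, with a formal plus charge on S7 and a formal minus charge on O9. C4 carries the acetyl group and one hydrogen. In `C[C:8](C)=[CH:5]CC#N` the double bond joins C5 and C8. C8 carries two methyl groups. C5 carries one hydrogen and the cyanomethyl group. So C4 goes to C5, O9 goes to C8, and that closes the ring.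

The product `CC(=O)[C@H:4]1[S:7][O:9][C:8](C)(C)[C@@H:5]1CC#N` holds a five-membered ring. Walking round it I pass C4, S7, O9, C8 and C5, and come back to C4. The acetyl group stays on C4, the two methyl groups stay on C8, and the cyanomethyl group stays on C5.

The calculation takes the exo form of the transition state: the cyanomethyl group on the alkene points away from the side of the dipole's middle atom. It is also s-trans: the oxygen of the carbonyl group on C4 lies on the side of its bond to C4 away from the double bond C4-S7. The reacting atoms form a ring of five atoms there.

Now I walk the path, with numbers. Here the level is B3LYP-D3(BJ)/def2-SVP in the gas phase, energies are told in electronic energy and a barrier is measured from the complex of the two partners, save where something else is named. By bond order is meant the Wiberg bond order in the IAO basis, by charge the IAO charge. I put my eye on C4 and C5, and on O9 and C8. Once 25% of the stretch of the path in which the bonds change lies behind, the electronic energy at B3LYP-D3(BJ)/def2-SVP in the gas phase has come to 11.2 kcal/mol above the complex of the two partners; C4-C5 measures 2.46 Å (bond order 0.16), O9-C8 measures 2.48 Å (0.11).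

I stop there and ask the next thing. Where does the transition state lie? The transition state lies at 44% of the stretch of the path in which the bonds change. How high does it stand? The calculation gives a 13.7 kcal/mol barrier at B3LYP-D3(BJ)/def2-SVP in the gas phase, in electronic energy, above the complex of the two partners. Beside it stands a 21.2 kcal/mol barrier at ωB97M-V/def2-TZVP//B3LYP-D3(BJ)/def2-SVP in the gas phase, in electronic energy, above the complex of the two partners. How far have the two forming bonds come at that transition state? The two forming bonds have made 33% of their change in bond order at the transition state, on average: by that measure (under 40% early, over 60% late) it is early; where it lies on the way, in per cent of the stretch, is another measure. The path runs in one stage.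

I go on and look again at C4-C5 and O9-C8. Once 50% of the stretch of the path in which the bonds change lies behind, the electronic energy at B3LYP-D3(BJ)/def2-SVP in the gas phase has come to 13.3 kcal/mol above the complex of the two partners; C4-C5 measures 2.15 Å (bond order 0.45), O9-C8 measures 2.23 Å (0.31). Then the path goes on beyond the point at 50% of that stretch: the energy there is still 47.9 kcal/mol above the minimum at the product end of the path. For the whole step I take a reaction energy of -34.6 kcal/mol at B3LYP-D3(BJ)/def2-SVP in the gas phase, in electronic energy, between the minima at the two ends of the path.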